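Which bonds between labelled atoms have to be made and broken in `C[C:1](=[CH2:4])[C:6](c1cccnc1)=[N+:7]=[N-:5]>>C[C:1]1=[C:6](c2cccnc2)[N:7]=[N:5][CH2:4]1`? The step drawn here, read from left to right, is a 1,5-electrocyclisation of a vinyldiazo compound to a 3H-pyrazole.

C4-N5 is the one new bond, and nothing breaks outright in the drawing. C4-C1 drops to a single bond. C1-C6 rises to a double bond. The bond from C6 to the inner nitrogen, double in the reactant, drops to a single bond.

What sits at the reacting atoms in the reactant? C4 is a terminal methylene, doubly bonded to C1. C1 bears a methyl group. C6 bears a pyridine ring, joined through the carbon next but one to the ring nitrogen. The inner nitrogen, N7, carries the formal positive charge, and the terminal nitrogen, N5, carries the formal negative charge.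

What is new in the product? It has a five-membered ring of three carbons and two adjacent nitrogens. C4 is now a ring methylene between N5 and C1, and the double bond between C1 and C6 carries the methyl group and the pyridine ring. Neither formal charge remains.

On geometries from B3LYP-D3(BJ)/def2-SVP throughout: electronic energies in the gas phase, with barriers from the reactant at its lowest located minimum. +0.4 kcal/mol: by so much this step's barrier moves from B3LYP-D3(BJ)/def2-SVP, 24.5 kcal/mol, to B3LYP-D3(BJ)/def2-TZVP, 24.9 kcal/mol. Among the 65 steps of its class computed alike the median move is +0.1 kcal/mol; between -0.6 kcal/mol and +0.3 kcal/mol lie eight of ten: this step lies over the upper end of that span. A small median move, +0.1 kcal/mol: the allowance is what to mind; the barrier at B3LYP-D3(BJ)/def2-TZVP of a next step computed alike is estimated by its barrier at B3LYP-D3(BJ)/def2-SVP with the class's median added, give or take 0.7 kcal/mol: in the class itself that held for eight of ten or more of the steps. Taken as it is, this step's barrier at B3LYP-D3(BJ)/def2-SVP misses the one at B3LYP-D3(BJ)/def2-TZVP by 0.4 kcal/mol; adding the median gives 24.6 kcal/mol and leaves 0.3 kcal/mol: within the allowance; the allowance is the greater distance from the median to an end of the span, so a step past the end nearer the median may still lie within it. None of the 65 steps counted is this step.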